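Student: How high is the barrier for `C1n2cc([N+](=O)[O-])nc2OC[C@H]1[N:8](CCC[CH2:1][Br:7])[C@H](c1ccc(cc1)OC(F)(F)F)CCO>>C(CO)[C@H]([N+:8]1(CCC[CH2:1]1)[C@@H]1COc2n(C1)cc([N+](=O)[O-])n2)c1ccc(cc1)OC(F)(F)F.[Br-:7]`, and what do the two changing bonds look like at the saddle point?

Tutor: The forecaster thought of the charges. It reasoned that a neutral molecule would become an ion pair here, and that nothing in the gas phase would cushion the developing charges. The change drawn is a displacement of bromide by an amine of the same chain, which closes a ring.

Let us read the drawing with care. The chain on N8 runs through four carbons to C1, and C1 carries Br7. N8-C1 forms and C1-Br7 breaks. The product holds a five-membered ring, its nitrogen carries a positive charge, and bromide stands apart.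

Now the height of the barrier. The forecaster argued that the tether would make this closure easier than the intermolecular version. The forecaster reasoned that the electron-poor aryl ring and the nearby nitroimidazole unit would make N8 less nucleophilic. The forecaster thought that building a quaternary centre at N8 would add a further cost. The pendant hydroxyl group and the polarised carbon-hydrogen bonds should help the departing bromide a little. The forecaster judged the barrier from the balance of these pulls.

Then the geometry. The forecaster reasoned that bromide would have to be largely expelled before charge separation paid off, so C1-Br7 should be strongly stretched. The forecaster expected N8-C1 to be fairly advanced but longer than a finished bond. The forecaster thought the surroundings of N8 would keep that bond slightly long.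

Now to the calculation. Both energies and geometries were computed with the neural network potential OrbMol v2. Counting starts at the starting minimum, with gas-phase free energy (Grimme's treatment of low modes, 298 K, 1 atm).

What is the barrier? The computation returns a 36.0 kcal/mol barrier. The blind forecast of 27.0 kcal/mol for the barrier was 9.0 kcal/mol too low. The step as a whole comes with a 16.8 kcal/mol reaction energy between the minima at either end, where the products remain together as an ion pair. A single starting conformer lies behind the barrier.

How far have the two bonds changed? GFN2-xTB supplied the bond orders, of Wiberg's kind. The computed structure has a C1-Br7 bond order of 0.51 at the transition state and an N8-C1 bond order of 0.36.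

Take the bond to bromine in terms of distance. The reactant has C1-Br7 of length 1.95 Å at the path's reactant end, and the saddle point shows C1-Br7 of length 2.58 Å at the transition state. The guess of 2.58 Å for C1-Br7 was right to the printed digit.

Last comes the bond to nitrogen. The product has N8-C1 at 1.54 Å at the product end, and the computed saddle point shows an N8-C1 distance of 1.98 Å in the transition state. The forecast of 2.05 Å for N8-C1 was 0.07 Å too long. The potential was built to copy ωB97M-V with def2-TZVPD. The uphill reaction energy belongs to the gas phase. A polar solvent stabilises the ammonium and bromide ions, and there such a ring closure runs downhill.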